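Which bonds have to be made and broken in `CCN1[CH2:9][CH:7]=[CH:1][CH2:5]1>>CCn1[cH:9][cH:7][cH:1][cH:5]1.[H][H]`, and how far apart do two kinds of calculation put its barrier?

The step drawn here, read from left to right, is a loss of dihydrogen from a five-membered ring (a 1,4-elimination across the ring).

One bond has to be made, H9-H5, and two have to be broken, H9-C9 and C5-H5. Now find those atoms in the reactant, `CCN1[CH2:9][CH:7]=[CH:1][CH2:5]1`. It is a five-membered ring of one nitrogen and four carbons, and the nitrogen carries an ethyl group. Going round the ring from the nitrogen you meet C9, C7, C1 and C5, and C5 is bonded to the nitrogen again. C9 and C5 are both methylene carbons: C9 bears H9 and a second hydrogen, and C5 bears H5 and a second hydrogen. C7 and C1 each bear one hydrogen, and the double bond of the ring joins them. H9 and H5 stand on different carbons, and these two carbons are not bonded to each other. The path through the ring from C9 to C5 runs by way of the nitrogen in one direction, and by way of C7 and C1 in the other. Three carbon-carbon bonds of the ring change as well: C9-C7 rises to a double bond, C1-C5 rises to a double bond, and C7-C1 drops to a single bond. That gives `CCn1[cH:9][cH:7][cH:1][cH:5]1`, a pyrrole with the ethyl group still on its nitrogen, where C9, C7, C1 and C5 each bear one hydrogen, along with dihydrogen, `[H][H]`.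

Geometries from B3LYP-D3(BJ)/def2-SVP; on them electronic energies in the gas phase, barriers from the reactant at its lowest located minimum. The barrier of this step: 45.5 kcal/mol at B3LYP-D3(BJ)/def2-SVP; 46.4 kcal/mol at B3LYP-D3(BJ)/def2-TZVP; the move, +0.9 kcal/mol. Among the 149 steps of its class computed alike the median move is +0.9 kcal/mol; between +0.3 kcal/mol and +1.7 kcal/mol lie eight of ten: this step lies inside that span. What to allow for on a next step of this class computed alike: 0.8 kcal/mol around the barrier at B3LYP-D3(BJ)/def2-SVP with the class's median added, as in eight of ten or more of these steps. For this step too the sum came within the allowance: 46.4 kcal/mol, 0.0 kcal/mol from its barrier at B3LYP-D3(BJ)/def2-TZVP.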